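Notes on a phenyl-substituted diene and a fluorinated aldehyde, structures before energies. Start from `c1ccc([C:4]2=[CH:6][CH:2]=[CH:5]C2)cc1.FC(F)[CH:8]=[O:3]>>FC(F)[C@@H:8]1[C@@:4]2(c3ccccc3)C[C@H:5]([CH:2]=[CH:6]2)[O:3]1` and look at the groups on the reacting atoms. The diene is a ring of five carbons as drawn. C4 carries the phenyl ring and is bonded to the ring methylene. C5 carries a hydrogen and is bonded to that same methylene. C6 and C2 are the two inner carbons between them. On the aldehyde, C8 carries the difluoromethyl group and a hydrogen, and O3 is the carbonyl oxygen.

As drawn, from left to right, this step is a hetero-Diels-Alder reaction of a diene with a heterodienophile.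

Two bonds form, C4-C8 and C5-O3. C8-O3 drops to a single bond, C4-C6 and C2-C5 each drop to a single bond, and C6-C2 rises to a double bond. In the product, C4 and C5 are linked three ways: through the methylene, through C6-C2 and through C8-O3. The saddle point is the endo one, and there the reacting atoms form a ring of six atoms.

The saddle point and the minima on both sides were optimised at B3LYP-D3(BJ)/def2-SVP, and every other level here is a single point on those structures. How high is the barrier on them? How far does that number differ from level to level, and what does each level give for the reaction energy?

One convention for what comes next: unless the sentence names something else, read every energy as electronic energy at B3LYP-D3(BJ)/def2-SVP in the gas phase and every barrier as measured from the separated molecules. The geometry's own level comes first, and the calculation gives an 11.2 kcal/mol barrier at B3LYP-D3(BJ)/def2-SVP in the gas phase, in electronic energy, above the separated molecules. For the whole step, the computed figure is a -11.8 kcal/mol reaction energy at B3LYP-D3(BJ)/def2-SVP in the gas phase, in electronic energy, between the separate, relaxed molecules of the two sides.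

What does a change of basis set alone do? Now take B3LYP-D3(BJ)/6-31G(d) as a single point. Here the saddle point comes out with a 10.5 kcal/mol barrier at B3LYP-D3(BJ)/6-31G(d)//B3LYP-D3(BJ)/def2-SVP in the gas phase, in electronic energy, above the separated molecules. The step as a whole has a -12.4 kcal/mol reaction energy at B3LYP-D3(BJ)/6-31G(d)//B3LYP-D3(BJ)/def2-SVP in the gas phase, in electronic energy, between the separate, relaxed molecules of the two sides. For the shift, in electronic energy in the gas phase, the change from B3LYP-D3(BJ)/def2-SVP to B3LYP-D3(BJ)/6-31G(d)//B3LYP-D3(BJ)/def2-SVP moves the barrier, counted from the separated molecules, by 0.7 kcal/mol: the two values count as about the same.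

And with another functional on the basis set of the optimisation? Next comes PBE0-D3(BJ)/def2-SVP. The saddle point now stands at an 8.0 kcal/mol barrier at PBE0-D3(BJ)/def2-SVP//B3LYP-D3(BJ)/def2-SVP in the gas phase, in electronic energy, above the separated molecules. For the whole step there is a -20.3 kcal/mol reaction energy at PBE0-D3(BJ)/def2-SVP//B3LYP-D3(BJ)/def2-SVP in the gas phase, in electronic energy, between the separate, relaxed molecules of the two sides. As for the shift, in electronic energy in the gas phase, the change from B3LYP-D3(BJ)/def2-SVP to PBE0-D3(BJ)/def2-SVP//B3LYP-D3(BJ)/def2-SVP lowers the barrier, counted from the separated molecules, by 3.2 kcal/mol.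

And with functional and basis set both changed? The saddle point has a 17.6 kcal/mol barrier at ωB97X-D/def2-TZVP//B3LYP-D3(BJ)/def2-SVP in the gas phase, in electronic energy, above the separated molecules. The step as a whole comes to a -11.2 kcal/mol reaction energy at ωB97X-D/def2-TZVP//B3LYP-D3(BJ)/def2-SVP in the gas phase, in electronic energy, between the separate, relaxed molecules of the two sides. For the shift, in electronic energy in the gas phase, the change from B3LYP-D3(BJ)/def2-SVP to ωB97X-D/def2-TZVP//B3LYP-D3(BJ)/def2-SVP raises the barrier, counted from the separated molecules, by 6.4 kcal/mol.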